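How high is the barrier when this ring starts to move? Turn first to the drawing, and keep your eye on the carbon ring. `c1ccc(cc1)-c1cn([C@H]2[C@H]([N:6](C2=O)[CH:5]2[CH2:1][CH2:3][CH2:7][CH2:4][CH2:2]2)/C=C/c2ccccc2)nn1` You see a four-membered lactam. Its nitrogen N6 is bonded to C5 of a six-membered carbon ring, and that ring runs C5-C1-C3-C7-C4-C2 and returns to C5. The lactam's other ring carbons carry a styryl group and a triazole ring bearing a phenyl group. What moves? The step is a cyclohexane ring leaving its chair. Which chair do you start from? The chair is the one in which N6 on C5 is equatorial. And where does the ring go? The ring starts as a chair and finishes as a twist-boat. OrbMol v2 (a neural network potential) supplied structures and energies.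

The forecaster, shown only the drawing and the motion, began from bare cyclohexane, reasoning that leaving a chair forced several carbon-carbon bonds through near-eclipsed arrangements at the crest, and that the twist-boat valley kept some eclipsing and cross-ring crowding. It then judged the lactam a moderately bulky, nearly flat group, its small, tied-back ring splaying the carbonyl and the styryl-bearing carbon away from C5. In the chair, it pictured the lactam turned with the hydrogen on C5 roughly in the lactam plane, which kept the ring hydrogens on C1 and C2 clear of the carbonyl and the styryl side. During the motion, it reasoned, the group could reach a roughly isoclinal position in the twist-boat, at some cost in contacts with ring hydrogens, and rotation about the C5-N6 bond could relieve that cost. The triazole and the two phenyl groups seemed remote to it, able to act only through weak dispersion contacts that were slightly better in the compact chair or roughly neutral. It therefore settled on values very near those of plain cyclohexane, with a small upward push on the barrier and almost none on the end point.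

Now you can test those reasons against the calculation. Numbers mean gas-phase electronic energy, measured from the first minimum. The computation gives a barrier of 10.6 kcal/mol. The barrier belongs to one starting conformer. How did the forecaster do? For the barrier the guess came to 10.8 kcal/mol, 0.2 kcal/mol too high. And the end point? Counted from the start, the final form is 5.9 kcal/mol higher. On end minus start the forecaster said 5.8 kcal/mol, which is 0.1 kcal/mol too low. The potential imitates ωB97M-V in def2-TZVPD. The same profile gives 4.7 kcal/mol for the reverse step. How puckered is the ring along the way? At the saddle point the ring's puckering amplitude comes to 0.57 Å; it is 0.57 Å in the chair and 0.78 Å in the twist-boat. This is the first leg of a ring inversion; the way on to the other chair was not computed.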